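`C[C:5](C)=[N+:6](c1ccccc1Cl)[BH3-:4]>>C[CH:5](C)[N:6](c1ccccc1Cl)[BH2:4]`

`C[C:5](C)=[N+:6](Cc1ccccc1)[BH3-:4]>>C[CH:5](C)[N:6](Cc1ccccc1)[BH2:4]`

The two reactions drawn here belong to one class: read from left to right, each is a hydride shift from boron to carbon in the Lewis adduct of a borane and an imine.

In both reactions the reacting atoms are the same: C5, the imine carbon, carries two methyl groups and is double-bonded to N6, and N6 is bonded to B4, a boron with three hydrogens, one of which is H4. As drawn, N6 bears a formal positive charge and B4 a formal negative charge. In the same step, H4-C5 forms, B4-H4 breaks and C5-N6 drops to a single bond. The one group that differs stands directly on N6, a reacting atom and the neighbour of both C5 and B4. In the 2-chlorophenyl member, N6 is bonded to a carbon of a benzene ring, and a chlorine is attached to the adjacent ring carbon. In the benzyl member, a methylene carbon stands between N6 and a phenyl ring. In each product, C5 bears the former H4 and the two methyl groups, forming an isopropyl group on N6. B4 keeps its two remaining hydrogens and its bond to N6, and neither atom carries a formal charge.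

The geometries come from B3LYP-D3(BJ)/def2-SVP for both levels; both members' barriers are counted from the reactant at its lowest located minimum; the kind of energy and the medium stay the same throughout: electronic energy, in the gas phase; at 1.0 kcal/mol or less a gap counts as too close to call. The 2-chlorophenyl member comes to a barrier of 25.1 kcal/mol at B3LYP-D3(BJ)/def2-SVP, the benzyl member to one of 27.2 kcal/mol; between the two lies a gap of 2.1 kcal/mol, the 2-chlorophenyl member being the lower. The barriers at B3LYP-D3(BJ)/def2-TZVP are 25.5 kcal/mol for the 2-chlorophenyl member and 27.1 kcal/mol for the benzyl member: the 2-chlorophenyl member has the lower barrier, by 1.6 kcal/mol. Between B3LYP-D3(BJ)/def2-SVP and B3LYP-D3(BJ)/def2-TZVP the two barriers move by +0.4 kcal/mol (the 2-chlorophenyl member) and -0.1 kcal/mol (the benzyl member); with its sign, as the benzyl member's barrier less the 2-chlorophenyl member's, the gap reads +2.1 kcal/mol and then +1.6 kcal/mol: a move of 0.5 kcal/mol. Taking the counted pairs of the class together, 115 pairs of 80 reactions, the sizes of the moves have these medians: 0.3 kcal/mol for a barrier, 0.3 kcal/mol for a gap; for eight of ten gaps the move is 0.6 kcal/mol or less; among the 75 pairs with a called gap at B3LYP-D3(BJ)/def2-SVP the order is the same at B3LYP-D3(BJ)/def2-TZVP for 72, the other way round for none and too close to call for 3; this pair is among those counted. As for a further pair of this class, the gap at B3LYP-D3(BJ)/def2-SVP carries over to B3LYP-D3(BJ)/def2-TZVP as it is, within 0.6 kcal/mol in eight cases of ten; the barriers themselves move no further in this class: 0.3 kcal/mol in the median against 0.3 kcal/mol; none of these numbers says how accurate either level is. Here the gap moves by 0.5 kcal/mol, which is within the allowance of 0.6 kcal/mol; and the order stands: the lower barrier is the 2-chlorophenyl member's at B3LYP-D3(BJ)/def2-SVP and at B3LYP-D3(BJ)/def2-TZVP.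

How often such an estimate holds was counted on some computed cases of the class; for further cases it may hold less often.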